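Look with me at the reactant `O[c:8]1[cH:4]nc[nH]1` and read it as drawn. You have a ring of five atoms with two nitrogens. C8 carries the hydroxyl group and sits next to the ring nitrogen that bears a hydrogen. Its other ring neighbour is C4, which carries H4 and is bonded on its far side to the second nitrogen.

Now the product, `O[C@H:8]1[C-:4]=[N+]=CN1`. Where is H4? It stands on C8. So C4-H4 breaks and C8-H4 forms: the hydrogen passes from one carbon to the adjacent one. C8 ends with four single bonds, to the hydroxyl oxygen, to nitrogen, to C4 and to the former H4. C4 is drawn with a negative formal charge, and the nitrogen beside it with a positive one. At the saddle point the reacting atoms C4, C8 and H4 form a ring of three atoms.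

What does such a shift cost, and how does the answer depend on the level you ask? You need a convention before any energy is quoted, and it is this one: barriers are counted from the minimum at the reactant end of the path; unless something else is named they are given in electronic energy, in the gas phase, at B3LYP-D3(BJ)/def2-SVP. The saddle point and the minima on both sides were optimised there, and the other two levels are single points on those structures.

Take the shifts before the barriers. What does going to the second level do? The calculation finds that in electronic energy in the gas phase, the change from B3LYP-D3(BJ)/def2-SVP to M06-2X/def2-TZVP//B3LYP-D3(BJ)/def2-SVP lowers the barrier, counted from the minimum at the reactant end of the path, by 2.3 kcal/mol. And going to the third level? Here, in electronic energy in the gas phase, the change from B3LYP-D3(BJ)/def2-SVP to ωB97M-V/def2-TZVP//B3LYP-D3(BJ)/def2-SVP lowers the barrier, counted from the minimum at the reactant end of the path, by 5.0 kcal/mol.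

How high is the barrier itself at each of the three? In the same order of levels, keeping the structures of the saddle point and of the minima on both sides as B3LYP-D3(BJ)/def2-SVP gave them, the barrier in electronic energy above the minimum at the reactant end of the path in the gas phase is 81.1 kcal/mol at B3LYP-D3(BJ)/def2-SVP, 78.8 kcal/mol at M06-2X/def2-TZVP and 76.1 kcal/mol at ωB97M-V/def2-TZVP.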